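The bonds to make in `CC(=O)[C:1]#[N+:9][O-:6].CO[C:3]#[CH:7]>>CO[c:3]1[o:6][n:9][c:1](C(C)=O)[cH:7]1` are C1-C7 and O6-C3, and no pair of bonded atoms comes apart. One molecule supplies a chain of three reacting atoms: C1 is triple-bonded to N9, N9 carries a positive formal charge, and O6, attached to N9, carries a negative one. C1 bears an acetyl group, which places a ketone carbonyl directly next to this reacting carbon. The other molecule is methoxyacetylene, in which C3 is triple-bonded to C7. C3 bears the methoxy group through its oxygen, and C7 is the open end of the alkyne, with a single hydrogen on it. The product has a new ring of five atoms, made up of C1, N9, O6, C3 and C7. The formal charges on N9 and O6 are gone, and C1-N9 and C7-C3 stand in the ring, no longer triple. C3 now carries two oxygens, O6 and the methoxy oxygen, while C7 carries C1 and its hydrogen.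

The numbers of 42 reactions of our own computing, each, as drawn, a 1,3-dipolar cycloaddition of a nitrile oxide to an alkyne, stand together on a card (a summary in numbers, counted over reactions of one class) of this reaction's class; they all pair a nitrile oxide with a terminal alkyne; for each the path counted is the one that bonds the substituted carbon of the alkyne to the oxygen end of the dipole. The setting: electronic energy, ωB97M-V/def2-TZVP//B3LYP-D3(BJ)/def2-SVP, the gas phase; a barrier is measured from the separated molecules. The card's barriers have a median of 11.2 kcal/mol; eight of ten lie between 8.6 kcal/mol and 14.7 kcal/mol. With each member left out in turn, the median of the others misses its barrier by 2.3 kcal/mol on the mean and comes within two kcal/mol for 50% of them. Estimated from the other members alone, this reaction's barrier is 11.3 kcal/mol. Computed, this reaction's barrier comes to 8.6 kcal/mol. Held against the range that eight in ten of the card's barriers fill, this barrier lies at its lower edge, within 0.1 kcal/mol of that end. The estimate missed by 2.7 kcal/mol, too high; that is about as large as the card's mean error of 2.3 kcal/mol. At the saddle point, C1-C7 measures 2.10 Å to 2.21 Å in eight of ten of the card's reactions, 2.16 Å by the card's estimate and 2.09 Å in the calculation; O6-C3 measures 2.39 Å to 3.02 Å in eight of ten of the card's reactions, 2.68 Å by the card's estimate and 3.33 Å in the calculation.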